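Notes to self, groups first, all read off `C[C:8]([CH:2]=[CH2:5])=[CH2:4].COC(=O)[C:7](F)=[CH2:1]>>COC(=O)[C@@:7]1(F)[CH2:5][CH:2]=[C:8](C)[CH2:4][CH2:1]1`. On the right-hand molecule of the left side, C7 carries a fluorine and the methoxycarbonyl group, and its double-bond partner C1 is a bare methylene end. On the other molecule, C8 carries a methyl group, its neighbour C2 carries a single hydrogen, and the outer carbons C4 and C5 are both methylene ends. So each new bond has a methylene end on the side of the four-carbon unit.

Reading across the arrow: two bonds form, C5-C7 and C4-C1. C5-C2, C8-C4 and C7-C1 each drop to a single bond, and C2-C8 rises to a double bond. The product is a ring of six carbons, with fluorine and the ester group both on C7 and the methyl group on the ring's double bond.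

The step drawn here, read from left to right, is a Diels-Alder reaction.

The geometries come from B3LYP-D3(BJ)/def2-SVP: the saddle point and the minima on both sides were optimised there, and every other level below is a single point on those geometries. At the saddle point the reacting atoms form a ring of six atoms; the shape is endo, with methoxycarbonyl as the reference group, and s-cis.

Open questions for later me. How far does the barrier shift on going to B3LYP-D3(BJ)/6-31G(d)? And to B3LYP-D3(BJ)/def2-TZVP? What about M06-2X/def2-TZVP and ωB97M-V/def2-TZVP? What does the reaction energy come to at each of these levels?

Convention for these notes: the setting, unless another is named: electronic energy, B3LYP-D3(BJ)/def2-SVP, the gas phase, with a barrier measured from the separated molecules.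

Shifts come first, starting with the two levels that change only the basis set. In electronic energy in the gas phase, the change from B3LYP-D3(BJ)/def2-SVP to B3LYP-D3(BJ)/6-31G(d)//B3LYP-D3(BJ)/def2-SVP moves the barrier, counted from the separated molecules, by 0.1 kcal/mol: the two values count as about the same. For the second basis set, in electronic energy in the gas phase, the change from B3LYP-D3(BJ)/def2-SVP to B3LYP-D3(BJ)/def2-TZVP//B3LYP-D3(BJ)/def2-SVP raises the barrier, counted from the separated molecules, by 4.4 kcal/mol.

Now the two levels whose names carry another functional. In electronic energy in the gas phase, the change from B3LYP-D3(BJ)/def2-SVP to M06-2X/def2-TZVP//B3LYP-D3(BJ)/def2-SVP raises the barrier, counted from the separated molecules, by 6.9 kcal/mol. And for the last of the four, in electronic energy in the gas phase, the change from B3LYP-D3(BJ)/def2-SVP to ωB97M-V/def2-TZVP//B3LYP-D3(BJ)/def2-SVP raises the barrier, counted from the separated molecules, by 7.8 kcal/mol.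

Now the barriers themselves, same order of levels, headed by the geometry's own. Keeping the structures of the saddle point and of the minima on both sides as B3LYP-D3(BJ)/def2-SVP gave them, the barrier in electronic energy above the separated molecules in the gas phase is 11.1 kcal/mol at B3LYP-D3(BJ)/def2-SVP, 11.0 kcal/mol at B3LYP-D3(BJ)/6-31G(d), 15.5 kcal/mol at B3LYP-D3(BJ)/def2-TZVP, 18.0 kcal/mol at M06-2X/def2-TZVP and 18.9 kcal/mol at ωB97M-V/def2-TZVP.

Then the other end of the step, the product against the two starting molecules. The calculation has a reaction energy that comes to -48.4 kcal/mol in electronic energy between the separate, relaxed molecules of the two sides at B3LYP-D3(BJ)/def2-SVP in the gas phase. The first single point has a reaction energy that comes to -48.3 kcal/mol in electronic energy between the separate, relaxed molecules of the two sides at B3LYP-D3(BJ)/6-31G(d)//B3LYP-D3(BJ)/def2-SVP in the gas phase. The second has a reaction energy that comes to -41.0 kcal/mol in electronic energy between the separate, relaxed molecules of the two sides at B3LYP-D3(BJ)/def2-TZVP//B3LYP-D3(BJ)/def2-SVP in the gas phase. Next comes a reaction energy that comes to -47.8 kcal/mol in electronic energy between the separate, relaxed molecules of the two sides at M06-2X/def2-TZVP//B3LYP-D3(BJ)/def2-SVP in the gas phase. The final entry for this step is a reaction energy that comes to -49.8 kcal/mol in electronic energy between the separate, relaxed molecules of the two sides at ωB97M-V/def2-TZVP//B3LYP-D3(BJ)/def2-SVP in the gas phase.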